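The same drawing stands on both sides of this step, with the urea chain on one ring carbon and the fluorine on the opposite one: `O=C(NCCCc1nnc(C2CC2)n1-c1ccc(F)cc1)[NH:1][C@@H:4]1[CH2:3][CH2:2][C@H:6]([F:8])[CH2:5][CH2:7]1`. No bond forms or breaks: this is a cyclohexane ring moving out of its chair. I read the moving part straight off the labels: C4-C7-C5-C6-C2-C3, all the ring carbons. The origin of energies and structures is the neural network potential OrbMol v2. I check the ring first. C4 carries N1, and N1 belongs to the urea. C6 carries F8. C4 and C6 sit across the ring from each other. C2, C3, C5 and C7 are plain methylene carbons. I set the side chain aside: a propyl link, a triazole ring with a cyclopropyl group, and a fluorophenyl group on a triazole nitrogen. I watch only the ring. The chair is the one in which N1 on C4 is equatorial and F8 on C6 is axial. A chair with an axial group need not be the lower of the ring's two chairs.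

The forecaster took the bare cyclohexane ring as the reference point. Leaving the chair meant crossing a half-chair-like transition state with several ring bonds forced towards eclipsing, and the twist-boat beyond it kept some torsional strain and cross-ring crowding. The forecaster judged that the substituents would shift these values only a little: the equatorial urea nitrogen sat comfortably, while the small axial fluorine paid only a mild penalty against the axial hydrogens on its face. That penalty, the forecaster reasoned, would fade in the twist-boat, where F8 could swing outward, and this would pull both numbers down a little. The polar bonds to carbon might also line up better there, and a weak attraction between the urea hydrogen on N1 and the fluorine seemed possible, though the geometry looked poor at the transition state and only fair in the twist-boat. The long side chain with its triazole and aryl groups lay far from the ring and was written off as a spectator. The forecast settled on a barrier a little under that of the bare ring, with the end sitting roughly halfway up it.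

Now I turn to the calculation. The ring begins as a chair and finishes as a twist-boat. In the chair the ring's puckering amplitude is 0.57 Å, at the saddle point 0.59 Å, in the twist-boat 0.79 Å. I want the energies along that path. Gas-phase electronic energy is meant, counted from the first minimum, except where stated. I find a climb of 10.8 kcal/mol in electronic energy to the saddle point. A single starting conformer lies behind the barrier. I hold that beside the forecast. The guess for the barrier in electronic energy, 10.2 kcal/mol, turned out 0.6 kcal/mol too low. Next I write down a free energy barrier of 10.8 kcal/mol at 298 K (Grimme's treatment of low modes). Now the end of the step. The end lies 6.0 kcal/mol above the start in electronic energy. The free energy of the step at 298 K comes to 5.7 kcal/mol. For the end minus the start in electronic energy the guess came to 5.0 kcal/mol, 1.0 kcal/mol too low. I also note a return barrier of 4.8 kcal/mol in electronic energy. The potential imitates ωB97M-V in def2-TZVPD. I keep that in mind for every figure here. The inverted chair lies beyond this step and was not computed.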